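A: The first reaction is `[H]/N=[C:1](\C)[C@H:6](N)[CH2:4][NH2:7]>>N[CH:6]=[CH2:4].[H]/N=[C:1](\C)[NH2:7]`, and the second reaction is `N#C[C@@H:10]([NH2:3])[CH2:8]CO>>OC[CH3:8].[N-]=C=[C+:10][NH2:3]`.

B: Which stands higher in free energy, the barrier of the imine that splits into an amidine and an enamine or the barrier of the amino nitrile that splits into ethanol and a fragment drawn with formal charges, and how far apart do the two lie?

A: Start with the first reaction. Its reactant, `[H]/N=[C:1](\C)[C@H:6](N)[CH2:4][NH2:7]`, is an imine. C1 carries the imine nitrogen, a methyl group and C6. C6 is a stereocentre with an amino group, one hydrogen and C4. C4 is a methylene carbon, and the amino nitrogen N7 sits at its end.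

B: Take N7 and say where it goes.

A: N7 moves from C4 to C1. C1-N7 forms and C4-N7 breaks. C6-C1 breaks as well, and C6-C4 rises to a double bond. At the transition state C1, C6, C4 and N7 form a ring of four atoms.

B: Name what stands on C1 at the end.

A: C1 ends with the imine nitrogen, the methyl group and N7: that is the amidine `[H]/N=[C:1](\C)[NH2:7]`. C6 and C4 leave as the enamine `N[CH:6]=[CH2:4]`, with the amino group still on C6. The stereocentre at C6 is gone, for C6 is now a doubly bonded carbon. C4 keeps both its hydrogens and ends as the methylene end of the enamine.

B: Now the second reaction, starting from C10.

A: Its reactant, `N#C[C@@H:10]([NH2:3])[CH2:8]CO`, is an amino nitrile. C10 bears the cyano group, the amino nitrogen N3, the hydrogen H10 and C8. C8 is a methylene carbon, and a second methylene carbon links it to a hydroxyl group.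

B: Follow H10.

A: H10 moves from C10 to C8. C10-H10 breaks, C8-H10 forms, and C10-C8 breaks. At the transition state three of the four named atoms, C8, C10 and H10, form a ring, and N3 stands outside it. C8 ends as the methyl carbon of the ethanol `OC[CH3:8]`, and the hydroxyl group at the end of the chain stays as drawn.

B: Look at the cyano group on C10.

A: What remains is `[N-]=C=[C+:10][NH2:3]`, which keeps N3 and the cyano carbon on C10. C10 has no hydrogen left. The drawing puts a formal minus on the nitrogen of the former cyano group and a formal plus on C10.

B: Put the two drawings side by side, with the amino groups in view.

A: Each reactant carries an amino group on the carbon that loses a carbon-carbon bond, and that carbon has a carbon-nitrogen multiple bond next to it: an imine in one, a cyano group in the other. In the first reaction the imine carbon is the one cut off. In the second reaction the cyano group stays, and the chain on the other side is cut off. A nitrogen changes carbons in the first reaction, a hydrogen in the second reaction. In the imine the hydrogens sit on the methyl group, the nitrogens, C6 and C4, and each stays on its atom. In the amino nitrile they sit on the amino group, the hydroxyl group, the two methylene carbons and C10, and H10 alone changes its atom.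

B: Drawn side by side, in the second reaction a hydrogen is among the atoms whose bonds form or break, in the first reaction none is; both start from one molecule and end as more than one; the two are paired because their electronic barriers lie within 5.0 kcal/mol, their heavy atoms within three, they share no molecule and are not of one class.

A: All barriers here stand at ωB97M-V/def2-TZVP on geometries from B3LYP-D3(BJ)/def2-SVP in the gas phase; each barrier is counted from the minimum at the reactant end of the path. Zero-point and thermal terms come from a frequency calculation at B3LYP-D3(BJ)/def2-SVP, at 298.15 K. The barrier of the first reaction, kind by kind, in kcal/mol: 76.5 (electronic energy), 73.9 (with zero-point energy), 73.7 (enthalpy), 74.3 (free energy, harmonic, 1 atm), 74.2 (free energy, low modes after Grimme, 1 M). From electronic energy to free energy, the second reaction's barrier in kcal/mol reads 77.5 (electronic energy), 72.4 (zero-point energy added), 72.8 (enthalpy), 71.5 (free energy, harmonic, 1 atm), 71.8 (free energy, low modes after Grimme, 1 M). A move of the standard state from 1 atm to 1 M changes neither free-energy barrier: one species goes in and one saddle point comes out in each reaction. The low modes' treatment after Grimme moves the first reaction's barrier by -0.1 and the second's by +0.3 kcal/mol in the last step, apart from the standard state. The two barriers, within 1.0 kcal/mol of each other in electronic energy, lie 2.4 kcal/mol apart in free energy (low modes after Grimme, 1 M), the first reaction's the higher. Zero-point energy gives +2.5, the step to enthalpy -0.6, the step to free energy +1.9 and the last step -0.4 kcal/mol to the first reaction's barrier less the second's: in sum +3.4 kcal/mol, from -1.0 kcal/mol in electronic energy to +2.4 kcal/mol in free energy (low modes after Grimme, 1 M); a plus raises the first reaction's barrier against the second's. No other step moves the gap as far as zero-point energy does; in 81 of every 100 pairs of this kind (a hydrogen at the changing bonds in one reaction alone; both from one molecule to more than one) chosen as this one is, computed alike, in which one step leads at all, the same step leads; zero-point energy and the step to enthalpy pull against each other. Zero-point energy shifts the second reaction's barrier by -5.1 and the first reaction's by -2.6 kcal/mol; the lower of the two steps is the second reaction's.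

B: In the second reaction as drawn, C10-H10 sits on the carbon that also bears the cyano group and the amino group.

A: As drawn, the first reaction starts with eleven bonds to hydrogen, the second with eight. The first reaction has eleven modes above 2,500 cm-1 in the reactant and eleven at the saddle point; the second has eight and seven; in both the first count equals the number of bonds to hydrogen atoms; the second reaction has one such mode fewer at its saddle point and one bond to hydrogen that breaks, C10-H10; the first reaction has none fewer and none that breaks. The modes above 2,500 cm-1 move the first reaction's barrier by -0.1 and the second's by -4.2 kcal/mol: the second reaction's part is the lower; all other modes together move the first's by -2.5 and the second's by -0.9 kcal/mol. The zero-point step is the lower where a hydrogen is among the atoms whose bonds form or break, as in 82 of 100 pairs of this kind; here every pair of the kind is counted, whichever step leads, and only the two zero-point steps are compared. Stretches of bonds to hydrogen make up the modes above 2,500 cm-1; the second reaction's saddle point has one such stretch fewer than the reactant, that of the bond to hydrogen that breaks, and that stretch's zero-point energy comes off the barrier; of the gap of 4.1 kcal/mol that the modes above 2,500 cm-1 put between the two zero-point steps, all other modes together close 1.6 kcal/mol again.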